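In `C[C:9](C)([NH:7][CH:6]=O)[CH3:5]>>C[C:9](C)=[NH:7].O=[CH:6][CH3:5]` C5-C6 forms. C9-C5 breaks, N7-C6 breaks as well, and C9-N7 rises to a double bond. The bonds that change in this step: a carbon-carbon bond forms, a carbon-carbon bond breaks, a carbon-nitrogen bond breaks and a carbon-nitrogen single bond becomes a double bond; the members of its class, steps that start from one molecule, drawn from two public data sets and recomputed here, share this pattern. Membership goes by the changing bonds and by which of them share an atom, not by what else the molecule bears; the largest member has 10 non-hydrogen atoms. The reactant is the formamide of tert-butylamine, and it is one open-chain molecule with no formal charge on any atom. C9 is its quaternary carbon: it bears three methyl groups and N7, and C5 is the carbon of one of those methyl groups. C5 has three hydrogens, and its one bond to a heavy atom runs to C9. N7 bears one hydrogen and links C9 to C6. C6 is the formyl carbon, and its neighbours are N7, the oxygen and one hydrogen. At the saddle point the reacting atoms C5, C6, N7 and C9 form a ring of four atoms. The step splits the one molecule into two neutral, open-chain molecules. One is the imine of acetone, `C[C:9](C)=[NH:7]`, in which C9 now bears two methyl groups and a double bond to N7, and N7 bears its hydrogen. The other is acetaldehyde, `[CH3:5][CH:6]=O`, in which the new bond puts the methyl group of C5 on the carbonyl carbon C6. The geometries come from B3LYP-D3(BJ)/def2-SVP; the barriers, electronic energies in the gas phase, count from the minimum at the reactant end of the path. At M06-2X/def2-TZVP this step's barrier is 94.7 kcal/mol, at ωB97M-V/def2-TZVP 94.5 kcal/mol: a move by -0.2 kcal/mol. Its class, 162 steps computed alike, has a median of -0.3 kcal/mol for that change, with eight of ten from -1.4 kcal/mol to +1.0 kcal/mol: this step lies inside that span. From M06-2X/def2-TZVP to ωB97M-V/def2-TZVP the class hardly moves in the median, by -0.3 kcal/mol; a next step of this class computed alike is best given the allowance: 1.3 kcal/mol around its barrier at M06-2X/def2-TZVP with the median added, which held for eight of ten or more of the counted steps. Left as it stands, this step's 94.7 kcal/mol at M06-2X/def2-TZVP lies 0.2 kcal/mol from its barrier at ωB97M-V/def2-TZVP; the class's median added gives a sum of 94.4 kcal/mol, 0.1 kcal/mol away: within the allowance. The 162 steps counted include this step.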